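How do the bonds change in `C[N+:5](C)([C@@H:4](CCC1CC1)[CH3:8])[O-:2]>>C1CC1CC[CH:4]=[CH2:8].C[N:5](C)[OH:2]`, and how high is the barrier of this step?

Three bonds have to change: H8-O2 is made, while H8-C8 and C4-N5 are broken. As drawn, from left to right, this step is a Cope elimination. The reactant, `[CH3:8][C@H:4](CCC1CC1)[N+:5](C)(C)[O-:2]`, is a tertiary amine oxide. N5 carries a formal positive charge and O2 a formal negative charge. Besides O2, N5 bears two methyl groups and C4. C4 is a stereocentre with four different neighbours: N5, a hydrogen, the methyl carbon C8, and a two-carbon chain that ends in a cyclopropyl ring. C8 carries three hydrogens, and H8 is one of them. Along the bonds, O2 is linked to H8 through N5, C4 and C8. With C4-N5 lost, C8-C4 rises to a double bond. The hydrocarbon product, `[CH2:8]=[CH:4]CCC1CC1`, is a terminal alkene: C4 now bears one hydrogen and the chain, and C8 bears two hydrogens. The other product, `C[N:5](C)[OH:2]`, is an uncharged hydroxylamine in which O2 now bears the former H8.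

Electronic energies in the gas phase, barriers from the reactant at its lowest located minimum; both levels on geometries from B3LYP-D3(BJ)/def2-SVP. +3.0 kcal/mol: by so much this step's barrier moves from B3LYP-D3(BJ)/def2-SVP, 17.8 kcal/mol, to B3LYP-D3(BJ)/def2-TZVP, 20.8 kcal/mol. The moves of 81 steps computed alike in its class have the median +2.8 kcal/mol; between +1.5 kcal/mol and +3.7 kcal/mol fall eight of ten moves: this step lies inside that span. The B3LYP-D3(BJ)/def2-TZVP barrier of a next step computed alike is estimated from its B3LYP-D3(BJ)/def2-SVP barrier by adding the class's median, and 1.3 kcal/mol is the allowance: for eight of ten or more of the counted steps the allowance was enough. With no median added, this step's two barriers, 17.8 kcal/mol and 20.8 kcal/mol, are 3.0 kcal/mol apart; the sum comes to 20.6 kcal/mol with the median, 0.2 kcal/mol away: within the allowance. The 81 steps counted do not include this step.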